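Bonds to make and break in `CC(=O)[CH:7]=[N+:8]=[N-:6].CS(=O)(=O)[C:2](C)=[CH2:5]>>CC(=O)[C@@H:7]1[N:8]=[N:6][C@@:2](C)(S(C)(=O)=O)[CH2:5]1`: C7-C5 and N6-C2 are the new bonds, no bond breaks outright, and C7-N8 and C5-C2 each drop to a single bond.

The step drawn here, read from left to right, is a 1,3-dipolar cycloaddition of a diazo compound to an alkene.

The diazo compound is diazoacetone: a chain of three atoms, C7, N8 and N6, drawn with a double bond from C7 to N8 and another from N8 to N6, a formal plus charge on N8 and a formal minus charge on N6. C7 is the carbon end of that chain. It carries one hydrogen and an acetyl group, whose carbonyl carbon is bonded directly to C7. N6 is the nitrogen end and carries nothing else. The alkene has both of its substituents on the same carbon. C2 bears a methyl group and a methylsulfonyl group, with the sulfur bonded directly to C2. C5 is the other alkene carbon, a methylene end with two hydrogens. The labels fix the pairing of the ends: C7, the carbon end of the diazo chain, bonds to the methylene end C5, and N6 bonds to C2, the carbon with the two substituents. The link between N8 and N6 is drawn as a double bond on both sides of the arrow. The product has a new five-membered ring of C7, N8, N6, C2 and C5, with no formal charges left. C7 now bears the acetyl group, one hydrogen, N8 and C5; C2 bears the methyl group, the methylsulfonyl group, N6 and C5, and both are stereocentres as drawn.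

Gas phase, electronic energies, barriers from the separated molecules; the geometries come from B3LYP-D3(BJ)/def2-SVP. From B3LYP-D3(BJ)/def2-SVP to B3LYP-D3(BJ)/def2-TZVP this step's barrier goes from 10.1 kcal/mol to 14.5 kcal/mol: by +4.4 kcal/mol. That move has a median of +2.9 kcal/mol in its class (633 steps computed alike) and runs from +2.1 kcal/mol to +4.3 kcal/mol in eight of ten: this step lies over the upper end of that span. The barrier at B3LYP-D3(BJ)/def2-SVP with the class's median added came within 1.4 kcal/mol of the barrier at B3LYP-D3(BJ)/def2-TZVP in eight of ten or more of these steps: allow for as much on a next step of the class. This step's own sum, 13.0 kcal/mol, misses its barrier at B3LYP-D3(BJ)/def2-TZVP by 1.5 kcal/mol: more than the allowance.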